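The bonds to be made and broken are read off `CC(=O)c1ccc([CH2:4]/[CH:7]=[CH:3]\[CH:5]=[CH2:6])cc1>>CC(=O)c1ccc(/[CH:4]=[CH:7]/[CH:3]=[CH:5]\[CH3:6])cc1`: H4-C6 forms and H4-C4 breaks. C4 is a methylene carbon on a benzene ring that carries an acetyl group para to it, and it is joined through C7, C3 and C5 to C6, the methylene end of the chain. In the drawn product, C6 is a methyl carbon. C4-C7 rises to a double bond, C3-C5 rises to a double bond, C7-C3 drops to a single bond and C5-C6 drops to a single bond.

The step drawn here, read from left to right, is a [1,5]-sigmatropic hydrogen shift.

How high is the saddle point of this shift, and what does "the barrier" mean when one saddle point carries several numbers? A convention has to come first. Unless something else is named, barriers are counted from the reactant at its lowest located minimum and given in electronic energy, in the gas phase, at ωB97M-V/def2-TZVP//B3LYP-D3(BJ)/def2-SVP. The calculation finds a 35.3 kcal/mol barrier in electronic energy above the reactant at its lowest located minimum at ωB97M-V/def2-TZVP//B3LYP-D3(BJ)/def2-SVP in the gas phase.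

What becomes of that number when the kind of energy changes and the saddle point remains the same? Zero-point energy is the vibrational energy that a molecule keeps even in its lowest vibrational state. With that term included, the shift has a 32.5 kcal/mol barrier in electronic energy with zero-point energy above the reactant at its lowest located minimum at ωB97M-V/def2-TZVP//B3LYP-D3(BJ)/def2-SVP in the gas phase. Enthalpy brings a 31.8 kcal/mol barrier in enthalpy above the reactant at its lowest located minimum at ωB97M-V/def2-TZVP//B3LYP-D3(BJ)/def2-SVP in the gas phase. Free energy brings a 34.4 kcal/mol barrier in free energy (harmonic, 1 atm) above the reactant at its lowest located minimum at ωB97M-V/def2-TZVP//B3LYP-D3(BJ)/def2-SVP in the gas phase. The treatment of the low modes after Grimme gives a 33.6 kcal/mol barrier in free energy (low modes after Grimme, 1 atm) above the reactant at its lowest located minimum at ωB97M-V/def2-TZVP//B3LYP-D3(BJ)/def2-SVP in the gas phase. For the other standard state, the harmonic treatment gives a 34.4 kcal/mol barrier in free energy (harmonic, 1 M) above the reactant at its lowest located minimum at ωB97M-V/def2-TZVP//B3LYP-D3(BJ)/def2-SVP in the gas phase, and the Grimme treatment gives a 33.6 kcal/mol barrier in free energy (low modes after Grimme, 1 M) above the reactant at its lowest located minimum at ωB97M-V/def2-TZVP//B3LYP-D3(BJ)/def2-SVP in the gas phase.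

And what do other levels make of the same structures? On the geometries optimised at B3LYP-D3(BJ)/def2-SVP, the saddle point's and those of the minima on both sides, the barrier in electronic energy above the reactant at its lowest located minimum in the gas phase comes to 30.8 kcal/mol at B3LYP-D3(BJ)/def2-SVP, 32.7 kcal/mol at B3LYP/6-31G(d), 34.8 kcal/mol at ωB97X-D/6-311+G(d,p) and 35.3 kcal/mol at ωB97M-V/def2-TZVP. Each of the two remaining levels can be set against the level of the geometries. With B3LYP-D3(BJ)/def2-SVP as the reference, B3LYP/6-31G(d)//B3LYP-D3(BJ)/def2-SVP gives a barrier, counted from the reactant at its lowest located minimum, that is 1.9 kcal/mol higher, in electronic energy in the gas phase. With B3LYP-D3(BJ)/def2-SVP as the reference, ωB97X-D/6-311+G(d,p)//B3LYP-D3(BJ)/def2-SVP gives a barrier, counted from the reactant at its lowest located minimum, that is 4.0 kcal/mol higher, in electronic energy in the gas phase.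

Where does the step lead?

The step has a reaction energy that comes to -7.4 kcal/mol in electronic energy between the minima at the two ends of the path at B3LYP-D3(BJ)/def2-SVP in the gas phase. The path shows a reaction energy that comes to -4.3 kcal/mol in electronic energy between the minima at the two ends of the path at ωB97M-V/def2-TZVP//B3LYP-D3(BJ)/def2-SVP in the gas phase.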